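Let us put on the board what the forecaster could see, and what it could not. It had the two drawings, `N/[C:8](O)=[CH:7]\C[CH:4]=[O:1]` going to `N[C:8]1(O)[O:1][CH:4]2C[CH:7]21`, the list of bonds that change, and the question. It had no number from any calculation.

The drawings say this. C8 carries an amino group and a hydroxyl group and is double-bonded to C7. One methylene group links C7 to the aldehyde carbon C4, which is double-bonded to O1. In the product C4-C7 forms and C8-O1 forms. The four reacting atoms then make a four-membered ring containing O1. The methylene carbon bridges C4 and C7 and so closes a second, small carbon ring that shares an edge with it.

Now the reasoning from the structures alone. The forecaster reasoned that the amino and hydroxyl groups on C8 should make C7 the attacking carbon and should steady positive charge building at C8. It thought the oxygen would take on negative character before it reaches C8. The forecaster expected the carbon-carbon distance at the saddle point to be the shorter of the two, since closing the small carbon ring would force those atoms close. The oxygen contact to C8 was expected to be somewhat longer. The forecaster judged that two small fused rings would make the product costly next to the open chain, so the transition state should lie late. For the barrier, the forecaster reasoned that the molecule would have to pay for the lost conjugation of the double bond with its heteroatoms, for a cramped chain and for building two rings at once.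

We turn to the calculation, geometry to begin with. The saddle point it gives has C4-C7 at 1.63 Å and C8-O1 at 2.19 Å at the transition state. For scale, the finished bicycle has C4-C7 measuring 1.50 Å at the product end of the path and C8-O1 measuring 1.49 Å.

How far has each bond come? A word on terms: by bond order is meant the Wiberg bond order in the IAO basis, by charge the IAO charge, at B3LYP-D3(BJ)/def2-SVP. On that measure C4-C7 has made 74% of its change in bond order at the transition state, while C8-O1 has made 22% of its change in bond order. For the pair, on average the two forming bonds stand at 48% of their change in bond order. As to the course of the path, the path runs in one stage.

What about the charges the forecaster talked about? The calculation gives a charge of -0.41 e on O1 at the reactant end of the path and a charge of 0.32 e on C8. At the saddle point we find a charge of -0.70 e on O1 at the transition state and a charge of 0.50 e on C8.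

Now we need energies, and here is the convention: energies are given in electronic energy at M06-2X/def2-TZVP//B3LYP-D3(BJ)/def2-SVP in the gas phase, unless something else is named, and a barrier is counted from the minimum at the reactant end of the path. The calculation gives a barrier of 52.9 kcal/mol in electronic energy above the minimum at the reactant end of the path at M06-2X/def2-TZVP//B3LYP-D3(BJ)/def2-SVP in the gas phase. For the whole step it gives a reaction energy of 23.0 kcal/mol in electronic energy between the minima at the two ends of the path at M06-2X/def2-TZVP//B3LYP-D3(BJ)/def2-SVP in the gas phase.

That leaves the verdicts, item by item. On the carbon-carbon distance, the blind forecast of 1.98 Å for C4-C7 at the transition state came out 0.35 Å too long. On the oxygen contact, the forecast of 2.10 Å for C8-O1 came out 0.09 Å too short, which counts as a hit. On where the saddle point lies along the path, the blind forecast that the transition state would be late does not hold: the transition state is central. On the height of the climb, the blind forecast of 40.0 kcal/mol for the barrier in electronic energy above the minimum at the reactant end of the path at M06-2X/def2-TZVP//B3LYP-D3(BJ)/def2-SVP in the gas phase came out 12.9 kcal/mol too low.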